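The question is which bonds change in `O=C(c1cccc[c:2]1[N+:8]#[C-:6])C(F)(F)F>>O=C(c1cccc[c:2]1[C:6]#[N:8])C(F)(F)F` and what barrier this step has. The step drawn here, read from left to right, is a rearrangement of an isocyanide to a nitrile.

The reactant `[C-:6]#[N+:8][c:2]1ccccc1C(=O)C(F)(F)F` is built on a six-membered benzene ring with two substituents on adjacent ring carbons. One of these carbons is C2, which carries the isocyano group through N8. Its neighbour on one side carries a trifluoroacetyl group: a ketone carbonyl joined to the ring on one side and to a trifluoromethyl group on the other. Its neighbour on the other side is a ring carbon with a hydrogen and no substituent. The isocyano group consists of two atoms, N8 and C6, joined by a triple bond. N8 has a formal positive charge and is bonded to C2 and C6. C6 has a formal negative charge, and N8 is its sole bonded neighbour. The molecule as a whole is neutral.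

Between the two structures, one bond breaks and one forms, and both are at C2. C2-N8 breaks. C2-C6 forms. The triple bond between the two atoms of the group is drawn on both sides of the arrow, and the trifluoroacetyl group and the remaining ring atoms are drawn unchanged. In the product `[N:8]#[C:6][c:2]1ccccc1C(=O)C(F)(F)F`, C2 bears a cyano group through C6, N8 is the terminal atom of that group, and neither atom has a formal charge.

Barriers from the reactant at its lowest located minimum, in electronic energy, in the gas phase, on geometries optimised at B3LYP-D3(BJ)/def2-SVP. From B3LYP-D3(BJ)/def2-SVP to ωB97M-V/def2-TZVP this step's barrier goes from 42.4 kcal/mol to 37.2 kcal/mol: by -5.2 kcal/mol. Among the 192 steps of its class computed alike the median move is -5.0 kcal/mol; between -5.7 kcal/mol and -4.8 kcal/mol lie eight of ten: this step lies inside that span. In eight of ten or more of these steps the class's median, added to the barrier at B3LYP-D3(BJ)/def2-SVP, gave the barrier at ωB97M-V/def2-TZVP to within 0.7 kcal/mol: on a next step of the class computed alike allow for that much. For this step too the sum came within the allowance: 37.4 kcal/mol, 0.2 kcal/mol from its barrier at ωB97M-V/def2-TZVP.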